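You asked what really changes when these amides turn, and the answer begins with what does not: every bond stays in place, and the start and the end share one drawing. Take `O=S(=O)(c1c[c:4]([C:3]([NH:5][c:1]2cc(F)c(F)c(F)c2Br)=[O:6])c(Cl)cc1Cl)N1CCOCC1`, molecule A, and `CCC(=O)Nc1cc2c([c:13]([NH:8][C:9](=[O:10])[CH2:14][CH3:12])[cH:7]1)[NH:15]C(=O)[C@]2(O)CC#N`, molecule B. In each the step is a rotation about the bond from carbon to nitrogen of an N-aryl amide. In both, the moving bond joins a carbonyl carbon to a nitrogen that carries a hydrogen and an aromatic ring. The origin of both energies and geometries is a neural network potential named OrbMol v2. The difference lies in the neighbours. In molecule A, C3 holds a benzene ring through C4, with a chlorine on the ring carbon beside C4, and the ring on N5 has a bromine beside C1. In molecule B, C9 holds an ethyl chain through C14, and the ring carbon beside C13 bears the ring nitrogen that carries H15.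

Use the carbonyl oxygen as your landmark, and ask which group on the nitrogen sits on its side. At the start C1 of molecule A stands on the side of O6, and at the end H5 does. Then look at the moving bond itself. C3-N5 of molecule A is 1.37 Å at the start, 1.45 Å at the saddle and 1.37 Å at the end. Next, look outward from that bond. The group joined through N5-C1 of molecule A turns as well, and C3-C4 of molecule A turns as well on the way.

Now walk through molecule B atom by atom, with the same landmark. The side of O10 of molecule B is held by C13 at the start and by H8 at the end. A pair of torsions tracks the swap. The torsion O10-C9-N8-H8 of molecule B goes from about 175° at the start to 68° at the saddle point and to about 10° at the end, and the torsion O10-C9-N8-C13 of molecule B moves from about 5° through -66° at the saddle point to about 170°. At the transition state C13 and H8 of molecule B straddle the carbonyl plane and lean toward O10. Check the shape at the nitrogen as well. At the saddle point the sum of the three bond angles at N8 of molecule B comes to about 345°; it is 359° at the start and 357° at the end. After that, read the bonds. At the start C9-N8 of molecule B is 1.36 Å, at the transition state 1.44 Å, at the end 1.38 Å. C9-C14 of molecule B goes from 1.52 Å at the start to 1.50 Å in the transition structure and to 1.51 Å at the end. Remember the ring nitrogen beside C13, for its hydrogen has a part in this step. At the start the contact H15···O10 of molecule B is 1.9 Å, at the saddle point 2.2 Å, at the end 4.0 Å. Now look at the neighbouring axes. A turn about C13-N8 of molecule B comes with the motion. The departure from flat about C13-N8 of molecule B reads about 10° at the saddle, against about 35° at the start and about 80° at the end. A turn about C9-C14 of molecule B comes with the motion. The dihedral angle N8-C9-C14-C12 of molecule B goes from about 155° at the start to 61° in the transition structure and to about 180° at the end.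

With the geometry read, turn to the energy. One way over the top was computed for each molecule, and more may exist. Keep that limit in mind for what follows. The potential mimics ωB97M-V/def2-TZVPD. Now put figures on the step. The measure is gas-phase electronic energy, from the starting form. The calculation finds a 14.8 kcal/mol barrier for molecule A and sets against it a barrier of 20.6 kcal/mol for molecule B. Each barrier comes from one starting conformer only. The end of molecule A lies 1.5 kcal/mol above the start. The second minimum of molecule B sits 4.6 kcal/mol above the first. Alongside stands a return barrier of molecule B of 16.0 kcal/mol. Molecule B has the higher barrier, 5.8 kcal/mol above that of molecule A. Look back at the neighbours we listed at the beginning. These are different molecules, so a gap in barrier need not come from the axis alone.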